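Before any energy is trusted, what do the drawn structures say? The reactant `O[c:5]1o[nH:1][c:4](=[O:6])[cH:2]1` is a ring of five atoms. N1 carries a hydrogen and sits between the ring oxygen and C4. C4 bears the carbonyl oxygen O6 and is joined to C2, a ring carbon with one hydrogen. C5 carries the hydroxyl group and is bonded to C2 and to the ring oxygen. The product `O[C:5]1([CH:2]=[C:4]=[O:6])O[NH:1]1` holds a ring of three atoms made of C5, the former ring oxygen and N1, while C2, C4 and O6 stand outside it as a chain on C5.

Which bonds have to change for that? N1-C5 forms and N1-C4 breaks. Nitrogen thus moves from one carbon to the other, with C2 between them. At the saddle point the reacting atoms N1, C4, C2 and C5 make up a ring of four atoms.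

How high is the climb, and from where is it counted? A convention has to be fixed at this point: barriers are counted from the minimum at the reactant end of the path; unless something else is named they are given in electronic energy, in the gas phase, at B3LYP-D3(BJ)/def2-SVP. The saddle point and the minima on both sides were optimised at that level, and every other level is a single point on those geometries. There the calculation gives a barrier in electronic energy above the minimum at the reactant end of the path at B3LYP-D3(BJ)/def2-SVP in the gas phase that comes to 76.0 kcal/mol. What lies at the other end of the path? The calculation gives a 43.1 kcal/mol reaction energy in electronic energy between the minima at the two ends of the path at B3LYP-D3(BJ)/def2-SVP in the gas phase.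

How much of this number belongs to the level named with it? The next level to ask keeps the basis set, and the calculation gives a barrier in electronic energy above the minimum at the reactant end of the path at B3LYP/def2-SVP//B3LYP-D3(BJ)/def2-SVP in the gas phase that comes to 75.8 kcal/mol. For the product end it gives a 42.6 kcal/mol reaction energy in electronic energy between the minima at the two ends of the path at B3LYP/def2-SVP//B3LYP-D3(BJ)/def2-SVP in the gas phase. As for the shift, in electronic energy in the gas phase, the change from B3LYP-D3(BJ)/def2-SVP to B3LYP/def2-SVP//B3LYP-D3(BJ)/def2-SVP moves the barrier, counted from the minimum at the reactant end of the path, by 0.2 kcal/mol, which counts as about the same.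

What remains is the third level, and here the calculation gives a barrier in electronic energy above the minimum at the reactant end of the path at M06-2X/def2-TZVP//B3LYP-D3(BJ)/def2-SVP in the gas phase that comes to 76.3 kcal/mol. For the two ends it gives a 38.0 kcal/mol reaction energy in electronic energy between the minima at the two ends of the path at M06-2X/def2-TZVP//B3LYP-D3(BJ)/def2-SVP in the gas phase. As for the barrier, in electronic energy in the gas phase, the change from B3LYP-D3(BJ)/def2-SVP to M06-2X/def2-TZVP//B3LYP-D3(BJ)/def2-SVP moves the barrier, counted from the minimum at the reactant end of the path, by 0.3 kcal/mol, which counts as about the same.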